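Trust nothing but the drawing to begin with: `Clc1ccccc1/[CH:6]=[CH:3]/[CH2:8][B:9](Cl)Cl>>Clc1ccccc1[C@H:6]([B:9](Cl)Cl)[CH:3]=[CH2:8]`. On the left, B9 carries two chlorine atoms and sits on the methylene carbon C8. C8 is joined to C3, and C3 is double-bonded to C6, which carries the benzene ring with its ortho chlorine. On the right, B9 sits on C6, beside that same ring, and C3 and C8 make up a terminal vinyl group. The drawing demands one exchange at boron: B9-C6 forms and B9-C8 breaks. The step drawn here, read from left to right, is a 1,3-borotropic shift of an allylboron compound.

The drawing tells nothing of energy or timing, and every claim on those has to be tested. The forecaster pictured B9 bridging C8 and C6 over C3. It reasoned that the empty orbital on boron should reach toward the double bond as the bond to C8 loosened. The forecaster argued that the two chlorines should keep that orbital low enough to make the bridge accessible. It expected the new bond to C6 and the old bond to C8 to change together. The forecaster reasoned that the product should lie above the reactant, since the double bond would lose its conjugation with the ring. It expected a late transition state resembling the product. The forecaster assumed a single transition state with no intermediate, and it concluded that the path would run in one stage. It judged that the empty orbital should ease the shift, and it expected the lost conjugation to add to the cost of the barrier.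

Now to the calculation. The level is B3LYP-D3(BJ)/def2-SVP in the gas phase and the energies are given in electronic energy, unless something else is named; a barrier is counted from the minimum at the reactant end of the path. The bond orders are of Wiberg's kind, in the IAO basis.

Where does B9 stand between C6 and C8? At 50% of the stretch of the path in which the bonds change the electronic energy at B3LYP-D3(BJ)/def2-SVP in the gas phase is 24.4 kcal/mol above the minimum at the reactant end of the path, with B9-C6 at 1.88 Å (bond order 0.49), B9-C8 at 1.75 Å (0.67).

And where does the transition state lie? The transition state comes at 59% of the stretch of the path in which the bonds change. The blind forecast that the transition state would be late does not hold: the two forming and breaking bonds have made 57% of their change in bond order at the transition state, on average: by that measure (under 40% early, over 60% late) it is central; where it lies on the way, in per cent of the stretch, is another measure.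

Do the two bonds at B9 change as one? The blind forecast that the two bonds would change together along the path has the numbers leaning against it: the bond orders midway through the stretch put the forming of B9-C6 ahead of the breaking of B9-C8, though the lead is not large enough on every measure for a firm call.

How high does the transition state stand? The calculation gives a barrier of 22.7 kcal/mol in electronic energy above the minimum at the reactant end of the path at ωB97M-V/def2-TZVP//B3LYP-D3(BJ)/def2-SVP in the gas phase. The path itself carries a barrier of 25.8 kcal/mol in electronic energy above the minimum at the reactant end of the path at B3LYP-D3(BJ)/def2-SVP in the gas phase. The blind forecast of 22.0 kcal/mol for the barrier in electronic energy above the minimum at the reactant end of the path at B3LYP-D3(BJ)/def2-SVP in the gas phase was 3.8 kcal/mol too low.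

What remains of B9-C8, and how firm is B9-C6, near the close of the stretch? At 98% of the stretch of the path in which the bonds change the electronic energy at B3LYP-D3(BJ)/def2-SVP in the gas phase is 14.1 kcal/mol above the minimum at the reactant end of the path, with B9-C6 at 1.58 Å (bond order 0.91), B9-C8 at 2.57 Å (0.12). At 98% of that stretch the path is not yet at its end: the energy there lies 10.9 kcal/mol above the minimum at the product end of the path. The calculation finds a 3.2 kcal/mol reaction energy in electronic energy between the minima at the two ends of the path at B3LYP-D3(BJ)/def2-SVP in the gas phase.

How many stages does the path have? The blind forecast that the path would run in one stage holds: the path has a single stage.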